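The groups at the reacting atoms come first, and the drawing holds them: `[CH2:6]=[N+:8]=[N-:1].C[Si](C)(C)C[C:2]#[CH:5]>>C[Si](C)(C)C[C:2]1=[CH:5][N:1]=[N:8][CH2:6]1`.

The step drawn here, read from left to right, is a 1,3-dipolar cycloaddition of a diazo compound to an alkyne.

What sits on the diazo compound? Its carbon, C6, bears two hydrogens and is double-bonded to N8. N8 carries the formal positive charge, and the end atom N1 carries the formal negative charge.

What sits on the alkyne? C5 bears one hydrogen. C2 bears a methylene group, and the carbon of that group is bonded to the silicon of a trimethylsilyl group.

Which atoms become bonded? Two bonds form, C6-C2 and N1-C5. The methylene end of the diazo compound joins the alkyne carbon that bears the substituent, and the nitrogen end joins the alkyne carbon that bears hydrogen.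

What becomes of the old multiple bonds? C6-N8 drops to a single bond, and C2-C5 drops to a double bond. The product carries no formal charges.

What is the product? It is `C[Si](C)(C)C[C:2]1=[CH:5][N:1]=[N:8][CH2:6]1`, with a ring of five atoms: C2 and C5 from the alkyne, and C6, N8 and N1 from the diazo compound.

Every barrier here is an electronic energy at B3LYP-D3(BJ)/def2-SVP; barriers are heights above the separated molecules; a solvent model enters by single points alone, on the geometries optimised in the gas phase.

In a conductor-like polarizable continuum model of acetonitrile this step's barrier is 16.7 kcal/mol; in the SMD (solvation model based on density) continuum model of acetonitrile it is 15.6 kcal/mol, a shift of -1.1 kcal/mol with the change of model.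

Across the 520 steps counted in this class, the barrier shifts by a median of -0.8 kcal/mol, in eight of ten steps by -1.3 kcal/mol to -0.2 kcal/mol; this step belongs to those counted and lies within that span.

If a further step of this class is in question, the barrier in the conductor-like model of acetonitrile less 0.8 kcal/mol serves as the estimate of the one in the SMD model of acetonitrile; the margin on that is 0.6 kcal/mol (so far does the span reach from its median); the margin is as wide as the shift scatters in the class and says nothing of a model's accuracy; the margin of this class is larger than half of its median shift (0.6 kcal/mol against 0.8 kcal/mol): in eight of ten counted steps the barrier shifts the same way, by -1.3 kcal/mol at one end and -0.2 kcal/mol at the other.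

With this step's own numbers the rule reads 16.7 kcal/mol less 0.8 kcal/mol, or 15.9 kcal/mol, beside 15.6 kcal/mol computed in the SMD model of acetonitrile, so that 0.3 kcal/mol lies between the two, inside the margin; without the 0.8 kcal/mol of the rule the gap is 1.1 kcal/mol.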